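`CC(C)(c1ccoc1)[C:7]#[CH:9].C[S:6][OH:4]`

Right, structures first. C7 is an alkyne carbon, and its neighbour is a quaternary carbon that bears two methyl groups and a furan ring. C9 is the other alkyne carbon, the terminal one, and it carries one hydrogen. In the partner, S6 carries a methyl group and O4, and O4 carries H4.

I write the step down as drawn: `CC(C)(c1ccoc1)[C:7]#[CH:9].C[S:6][OH:4]>>CC(C)(c1ccoc1)[C:7](=[CH2:9])[S@:6](C)=[O:4]`

Now I read the changes off that drawing. C7-S6 forms. C9-H4 forms. O4-H4 breaks. So H4 leaves oxygen and ends up on C9, and sulfur ends up on C7. In the product, C9 is a methylene end. The furan ring and the two methyl groups stay as drawn.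

The step drawn here, read from left to right, is a syn addition of a sulfenic acid to an alkyne over five centres, giving the vinyl sulfoxide.

The structures give me the bonds and stop there. They give me no energy. Two things are open. How high is the saddle point of this step? How far does that height shift from one level to another?

The saddle point and the minima on both sides were optimised at B3LYP-D3(BJ)/def2-SVP. Every other level is a single point on those geometries. I fix my convention now. The level is B3LYP-D3(BJ)/def2-SVP in the gas phase and the energies are given in electronic energy, unless something else is named; a barrier is counted from the separated molecules.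

Three other levels remain, and I take the shifts one at a time. I start with the level that differs only in its basis set: in electronic energy in the gas phase, the change from B3LYP-D3(BJ)/def2-SVP to B3LYP-D3(BJ)/6-31G(d)//B3LYP-D3(BJ)/def2-SVP moves the barrier, counted from the separated molecules, by 0.2 kcal/mol, which counts as about the same. Next I change functional and basis set in one move: in electronic energy in the gas phase, the change from B3LYP-D3(BJ)/def2-SVP to M06-2X/def2-TZVP//B3LYP-D3(BJ)/def2-SVP raises the barrier, counted from the separated molecules, by 6.5 kcal/mol. Now the same question for the remaining level: in electronic energy in the gas phase, the change from B3LYP-D3(BJ)/def2-SVP to PBE0-D3(BJ)/def2-TZVP//B3LYP-D3(BJ)/def2-SVP moves the barrier, counted from the separated molecules, by 0.9 kcal/mol, which counts as about the same.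

That settles the shifts. Now I want the barriers themselves, in the same order of levels, with the geometry's own level in front. With the saddle point and the minima on both sides kept as optimised at B3LYP-D3(BJ)/def2-SVP, the barrier in electronic energy above the separated molecules in the gas phase comes to 3.3 kcal/mol at B3LYP-D3(BJ)/def2-SVP, 3.5 kcal/mol at B3LYP-D3(BJ)/6-31G(d), 9.8 kcal/mol at M06-2X/def2-TZVP and 2.4 kcal/mol at PBE0-D3(BJ)/def2-TZVP.

What about the two ends of the step? I keep the same order and begin with the geometry's own level. The calculation gives a reaction energy of -27.6 kcal/mol between the separate, relaxed molecules of the two sides, in electronic energy at B3LYP-D3(BJ)/def2-SVP in the gas phase. Next comes a reaction energy of -32.3 kcal/mol between the separate, relaxed molecules of the two sides, in electronic energy at B3LYP-D3(BJ)/6-31G(d)//B3LYP-D3(BJ)/def2-SVP in the gas phase. Then I write down a reaction energy of -28.5 kcal/mol between the separate, relaxed molecules of the two sides, in electronic energy at M06-2X/def2-TZVP//B3LYP-D3(BJ)/def2-SVP in the gas phase. I end with a reaction energy of -37.4 kcal/mol between the separate, relaxed molecules of the two sides, in electronic energy at PBE0-D3(BJ)/def2-TZVP//B3LYP-D3(BJ)/def2-SVP in the gas phase.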